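Look at the two molecules as drawn, `C[C:9]#[N+:8][O-:4]` and `C1CC1[C:7]#[CH:6]`. In the one on the left, a methyl group sits on C9, C9 is triply bonded to N8, and N8 carries O4, with a formal plus charge on the nitrogen and a formal minus charge on the oxygen. In the one on the right, a cyclopropyl group sits on C7, and C7 is triply bonded to C6, which bears only a hydrogen. So the reacting ends are C9 and O4 on one side, C7 and C6 on the other.

How many ways can you join those ends? Two, and in each of them two bonds form. Here is the one way: `C[C:9]#[N+:8][O-:4].C1CC1[C:7]#[CH:6]>>C[c:9]1[n:8][o:4][cH:6][c:7]1C1CC1`. C9-C7 forms and O4-C6 forms, and you get `C[c:9]1[n:8][o:4][cH:6][c:7]1C1CC1`, a ring of five atoms with the cyclopropyl group on the carbon next to the one that holds the methyl group. We call this the substituted carbon at carbon path, for C7 bonds to the carbon of its partner. Here is the other way: `C[C:9]#[N+:8][O-:4].C1CC1[C:7]#[CH:6]>>C[c:9]1[n:8][o:4][c:7](C2CC2)[cH:6]1`. C9-C6 forms and O4-C7 forms, and you get `Cc1cc(C2CC2)on1`, where the cyclopropyl group sits on the ring carbon bonded to oxygen. That one is the substituted carbon at oxygen path.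

What would you expect from the drawings alone? The forecaster reasoned that the carbon end of the dipole would make the stronger bonding interaction in the approach. It reasoned that the cyclopropyl group would polarize the triple bond and leave C6 the accessible end for C9. The forecaster argued that the substituted carbon at carbon path would bring the methyl group and the cyclopropyl group toward each other. The small oxygen end should cost little when it attaches to C7. The forecaster expected that the substituted carbon at oxygen path would have the lower barrier. The forecaster judged that a cyclopropyl group would be a small perturbation, and it guessed a figure for the gap.

What follows is electronic energy at ωB97M-V/def2-TZVP on geometries from B3LYP-D3(BJ)/def2-SVP in the gas phase, with each barrier counted from the separated molecules, wherever nothing else is named. The blind forecast that the substituted carbon at oxygen path would have the lower barrier holds: the barrier in electronic energy above the separated molecules at ωB97M-V/def2-TZVP//B3LYP-D3(BJ)/def2-SVP in the gas phase on the substituted carbon at carbon path, 16.8 kcal/mol, is higher than that on the substituted carbon at oxygen path, 15.2 kcal/mol. On the size of the gap, the blind forecast of 3.0 kcal/mol for the gap by which the substituted carbon at oxygen path would lie below the other, both barriers taken in electronic energy above the separated molecules at ωB97M-V/def2-TZVP//B3LYP-D3(BJ)/def2-SVP in the gas phase, came out 1.4 kcal/mol too large, which counts as a hit.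

Now you can state the outcome of the comparison. The substituted carbon at oxygen path is favoured over the substituted carbon at carbon path, of the paths computed, and the barrier in electronic energy above the separated molecules at ωB97M-V/def2-TZVP//B3LYP-D3(BJ)/def2-SVP in the gas phase of the substituted carbon at oxygen path lies 1.6 kcal/mol below that of the substituted carbon at carbon path.

What do the two transition states look like? In each, the reacting atoms form a ring of five atoms. By bond order is meant the Wiberg bond order in the IAO basis, at B3LYP-D3(BJ)/def2-SVP. The transition state is early in both paths.

Take the pair C9-C7 and O4-C6. C9-C7 stands at 22% of its change in bond order at the transition state of the substituted carbon at carbon path, and O4-C6 stands at 19% of its change in bond order. C9-C7 and O4-C6 are about equally far along at the transition state of the substituted carbon at carbon path.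

Now the pair on the other path, C9-C6 and O4-C7. C9-C6 stands at 22% of its change in bond order at the transition state of the substituted carbon at oxygen path, and O4-C7 stands at 14% of its change in bond order.

How evenly do the two bonds grow on each path? The synchronicity at the transition state of the substituted carbon at oxygen path, 0.80, is smaller than that at the transition state of the substituted carbon at carbon path, 0.92. And how far have they come on average? The mean share of their change in bond order that the two forming bonds have made at the transition state of the substituted carbon at carbon path, 20%, and that at the transition state of the substituted carbon at oxygen path, 18%, are about the same.

Next, look past the saddle points to the two rings. The reaction energy in electronic energy between the separate, relaxed molecules of the two sides at ωB97M-V/def2-TZVP//B3LYP-D3(BJ)/def2-SVP in the gas phase on the substituted carbon at carbon path, -82.0 kcal/mol, is higher than that on the substituted carbon at oxygen path, -85.9 kcal/mol.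

And what do you see with the energies taken straight from the geometry step? The barrier in electronic energy above the separated molecules at B3LYP-D3(BJ)/def2-SVP in the gas phase on the substituted carbon at carbon path, 12.9 kcal/mol, is higher than that on the substituted carbon at oxygen path, 11.2 kcal/mol.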